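The question is what number stands for the barrier of the step `c1(cccc(c1)OC)SCc1nnn(c1)C([C:3]([O-:9])=O)(C)C.C[CH2:1][Br:7]>>c1n(nnc1CSc1cccc(OC)c1)C(C)(C)[C:3]([O:9][CH2:1]C)=O.[Br-:7]`, when one saddle point can be quoted as several correct values. On the left of the arrow, O9 carries the negative charge of a carboxylate group, and its carbon C3 is bonded to a carbon that bears two methyl groups and a ring nitrogen of the triazole. C1 in the bromoethane is a methylene carbon that bears a methyl group and Br7. On the right, O9 and C1 are bonded in an ethyl ester, and the bromide anion is a product of its own. So O9-C1 forms and C1-Br7 breaks. The step is a substitution of halide by a carboxylate. How high does the saddle point between the two sides lie? Which kind of energy does that height refer to, and from which zero is it counted? For the answers, the scale is gas-phase electronic energy, from the isolated molecules, if nothing else is said. The geometries and energies stem from the neural network potential OrbMol v2. The computation finds a barrier of 7.0 kcal/mol in electronic energy above the isolated molecules for this step. The next kind of energy on hand is free energy, with low modes treated after Grimme. In that treatment each vibration's entropy lies between that of a harmonic oscillator and that of a free rotor, the softer the vibration the closer to the rotor, while zero-point energy and enthalpy stay harmonic. Free energy (298 K, 1 atm, Grimme's treatment of low modes) in place of electronic energy raises the barrier measured from the isolated molecules by 13.5 kcal/mol. The step then carries a barrier of 20.5 kcal/mol in free energy above the isolated molecules. The second open matter is the zero. Two partners can also form a minimum of their own on the reactant side, and that minimum is a zero in its own right. What height belongs to that count? Counting from the partners' complex instead of the isolated molecules adds 11.8 kcal/mol to the electronic barrier. The saddle point then stands at a barrier of 18.8 kcal/mol in electronic energy above the complex of both partners. Beside it stands a barrier of 19.5 kcal/mol in free energy above the partners' complex. The barrier is that of a single starting conformer. The potential was built to copy ωB97M-V with def2-TZVPD.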